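Seeing a four-carbon diene unit and an alkene side by side, the forecaster thought of a ring closure that would make both new carbon-carbon bonds in one go. The structures allow that reading. The whole step is `N#C[C:5]([CH:7]=[CH2:1])=[CH2:8].COC(=O)[CH:3]=[CH2:4]>>COC(=O)[C@H:3]1[CH2:1][CH:7]=[C:5](C#N)[CH2:8][CH2:4]1`. To fix the names, partner A is `[CH2:1]=[CH:7][C:5](=[CH2:8])C#N`, which bears C1, C5, C7 and C8, and partner B is `[CH2:4]=[CH:3]C(=O)OC`, which bears C3 and C4. C1-C3 forms and C8-C4 forms, which closes a ring of six atoms. C7-C5 rises to a double bond. C1-C7 drops to a single bond, C5-C8 drops to a single bond, and C3-C4 drops to a single bond. The cyano group sits on C5 and the ester group sits on C3. The transition state treated here is the exo one.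

On the barrier, the forecaster reasoned that the cyano group would pull electron density out of the diene. It reasoned that the ester group would do the same to the alkene. With both molecules depleted, the forecaster expected a poor frontier-orbital match and a barrier somewhat above that of a plain diene with the same alkene. The forecaster thought the exo approach would add a small further cost.

On the geometry, the forecaster expected two unequal forming bonds. It reasoned that C4 would be the carbon at which the alkene accepts density, being the unsubstituted end. It noted that C8 stands next to the cyano-bearing carbon, and it expected C8-C4 to be the shorter and more developed contact. The forecaster judged C3 to be less ready to bond on account of its ester group, so C1-C3 should stay the longer of the two.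

On the position of the saddle point, the forecaster pictured both new bonds still short of their final lengths but the cyclic array already organized. It concluded that the transition state would sit about midway along the path.

Now the calculation, geometry to start with. At this level the saddle point has lengths of 2.51 Å for C1-C3 and 2.09 Å for C8-C4 at the transition state, and it carries a single imaginary frequency of 429i cm-1. For reference, the finished ring has C1-C3 measuring 1.56 Å at the product end of the path and C8-C4 measuring 1.54 Å. A note on conventions for my later self: charges are IAO charges and bond orders are Wiberg bond orders in the IAO basis, at B3LYP-D3(BJ)/def2-SVP. By that measure, the bond order of C8-C4 at the transition state, 0.43, is larger than that of C1-C3, 0.24. Expressed as progress, on average the two forming bonds stand at 34% of their change in bond order at the transition state. The calculation also finds that the path has a single stage.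

The orbital question that the forecaster raised can be looked at from both sides. At this level the gap from the HOMO of partner B to the LUMO of partner A at B3LYP-D3(BJ)/def2-SVP, 5.5 eV, is smaller than the gap from the HOMO of partner A to the LUMO of partner B at B3LYP-D3(BJ)/def2-SVP, 5.9 eV. As for the charge that actually moves between the two molecules, partner A has given up 0.03 e of charge at the transition state.

Then the energies. The convention: energies are given in electronic energy with zero-point energy at M06-2X/def2-TZVP//B3LYP-D3(BJ)/def2-SVP in the gas phase, unless something else is named, and a barrier is counted from the separated molecules. The calculation gives a 16.4 kcal/mol barrier, and a reaction energy of -42.1 kcal/mol between the separate, relaxed molecules of the two sides at M06-2X/def2-TZVP. Splitting the climb into its parts at the geometry level, the 16.8 kcal/mol of electronic energy to distort partner A, the 8.1 kcal/mol of electronic energy to distort partner B and the electronic interaction energy of -16.2 kcal/mol between them add up to the barrier of 8.7 kcal/mol in electronic energy above the separated molecules at B3LYP-D3(BJ)/def2-SVP.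

Verdicts, item by item. On the height of the climb: the blind forecast of 21.0 kcal/mol for the barrier in electronic energy with zero-point energy above the separated molecules at M06-2X/def2-TZVP//B3LYP-D3(BJ)/def2-SVP in the gas phase came out 4.6 kcal/mol too high. On the contact at the ester-bearing carbon: the blind forecast of 2.30 Å for C1-C3 at the transition state came out 0.21 Å too short. On the contact at the methylene end of partner B: the forecast of 2.15 Å for C8-C4 came out 0.06 Å too long, which counts as a hit. On where the saddle point lies: the blind forecast that the transition state would be central does not hold: the transition state is early.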